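The forecaster in this case worked from the drawn structures alone, along with the bonds that change, the level, the medium and the question asked. It was shut out from every number of the calculation: orbital energies, distances, charges and energies all stayed hidden from it. A reader can start from the same position. The step as drawn is `C/[N+:5]([CH2-:1])=[CH:6]/c1ccc([N+](=O)[O-])cc1.FC[C:4]#[CH:8]>>C[N:5]1[CH2:1][CH:8]=[C:4](CF)[C@@H:6]1c1ccc([N+](=O)[O-])cc1`.

The step drawn here, read from left to right, is a 1,3-dipolar cycloaddition of an azomethine ylide to an alkyne. Partner A is `[CH2-:1]/[N+:5](C)=[CH:6]\c1ccc([N+](=O)[O-])cc1`, which bears C1, N5 and C6, and partner B is `[CH:8]#[C:4]CF`, which bears C4 and C8. In partner A a methylene end, C1, is joined to N5, which bears a methyl group, and N5 is doubly bonded to C6, which carries a nitrophenyl group. In partner B the terminal carbon C8 is triply bonded to C4, which bears the fluoromethyl group. Reading the drawn reaction, C6-C4 forms between the aryl-bearing carbon of partner A and the fluoromethyl-bearing carbon of partner B, and C1-C8 forms between the methylene end and the terminal alkyne carbon. The product carries a five-membered ring that contains the nitrogen and keeps one ring double bond.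

From these structures the forecaster reasoned that the ylide would be a high-lying, nucleophilic dipole. The nitrophenyl group was thought to stabilise that dipole somewhat. The forecaster judged the alkyne nearly unactivated. It reasoned that a fluorine one carbon removed from the triple bond would lower the empty orbital of the alkyne only weakly. The forecaster concluded that such a partner should leave a clear barrier to cross. On the geometry, the forecaster argued that the bare methylene carbon C1 should be the most nucleophilic ylide carbon. It expected C1-C8 to be the shorter of the two forming bonds at the saddle point, and that C6-C4 should stay longer between its two substituted carbons. The forecaster reasoned that a strongly exothermic ring closure should bring substantial bond formation at the saddle point, which is mistaken: by the Hammond postulate such a step tends to have an early saddle point with little bond formation. From its mistaken premise the forecaster pictured a transition state central in character.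

The calculation locates a saddle point with a single imaginary frequency of 324i cm-1, and the path has a single stage. How far apart are the reacting carbons at that point? At the aryl end of partner A the optimised structure has C6-C4 at 2.58 Å at the transition state. The forecast of 2.42 Å for C6-C4 turned out 0.16 Å too short. At the methylene end the same structure has C1-C8 at 2.36 Å. The forecast of 2.22 Å for C1-C8 turned out 0.14 Å too short, which counts as a hit. The ring of the product carries C6-C4 at 1.52 Å at the product end of the path and C1-C8 at 1.50 Å.

What do the frontier orbitals of the two molecules look like? For partner A the calculation has the HOMO of partner A at -5.1 eV at B3LYP-D3(BJ)/def2-SVP and the LUMO of partner A at -2.3 eV at B3LYP-D3(BJ)/def2-SVP. For partner B it has the HOMO of partner B at -7.8 eV at B3LYP-D3(BJ)/def2-SVP and the LUMO of partner B at 0.1 eV at B3LYP-D3(BJ)/def2-SVP. The gap from the HOMO of partner A to the LUMO of partner B at B3LYP-D3(BJ)/def2-SVP, 5.2 eV, is smaller than the gap from the HOMO of partner B to the LUMO of partner A at B3LYP-D3(BJ)/def2-SVP, 5.5 eV.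

The energies come next. For these, what follows is electronic energy at ωB97M-V/def2-TZVP on geometries from B3LYP-D3(BJ)/def2-SVP in the gas phase, with each barrier counted from the separated molecules, wherever nothing else is named. Reshaping the partners comes at a price: the electronic distortion energy of partner A at B3LYP-D3(BJ)/def2-SVP in the gas phase, 6.1 kcal/mol, and that of partner B, 7.1 kcal/mol, are about the same. Opposite that price stands an electronic interaction energy of -17.6 kcal/mol between the two distorted partners at the transition state at B3LYP-D3(BJ)/def2-SVP in the gas phase. The step as a whole brings a -86.9 kcal/mol reaction energy between the separate, relaxed molecules of the two sides, in electronic energy at ωB97M-V/def2-TZVP//B3LYP-D3(BJ)/def2-SVP in the gas phase. How high is the crossing itself? Seen from the bound pair, the calculation has a barrier of 5.7 kcal/mol above the complex of the two partners, in electronic energy at ωB97M-V/def2-TZVP//B3LYP-D3(BJ)/def2-SVP in the gas phase. The other reference point brings a barrier of -1.1 kcal/mol above the separated molecules, in electronic energy at ωB97M-V/def2-TZVP//B3LYP-D3(BJ)/def2-SVP in the gas phase. The blind forecast of 13.0 kcal/mol for the barrier in electronic energy above the separated molecules at ωB97M-V/def2-TZVP//B3LYP-D3(BJ)/def2-SVP in the gas phase turned out 14.1 kcal/mol too high. The separated molecules first bind to a complex that lies 6.8 kcal/mol below them; the saddle point lies above that complex and below the separated molecules: hence the minus sign.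

That leaves the look of the saddle point, and how much of the bonding is in place there. For this question, by bond order is meant the Wiberg bond order in the IAO basis, by charge the IAO charge, at B3LYP-D3(BJ)/def2-SVP. The two partners have already exchanged charge at this point: partner A has given up 0.12 e of charge at the transition state, and partner B has taken up 0.12 e of charge at the transition state. The bonds being made carry a C6-C4 bond order of 0.16 at the transition state and a C1-C8 bond order of 0.25. Within the partners, the bonds already present carry a C4-C8 bond order of 2.61 and a C1-N5 bond order of 1.35. On the scale from reactant to product, C6-C4 stands at 15% of its change in bond order, and C1-C8 stands at 23% of its change in bond order. The two forming bonds have made 19% of their change in bond order on average. On the position of the saddle point along the path, the blind forecast that the transition state would be central does not hold: the saddle point is early.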